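`C/[N:7]=[N+:2](\C)[N-:4]C(=O)C(F)(F)F.C[C:5]#[CH:9]>>C[N:7]1[N:2](C)[N:4](C(=O)C(F)(F)F)[C:5](C)=[CH:9]1`

`C/[N:7]=[N+:2](\C)[N-:4]C(=O)C(F)(F)F.Cl[C:5]#[CH:9]>>C[N:7]1[N:2](C)[N:4](C(=O)C(F)(F)F)[C:5](Cl)=[CH:9]1`

Each of the two reactions drawn here, read from left to right, is a 1,3-dipolar cycloaddition of an azimine to an alkyne.

Same in both reactions: the azimine, a chain of three nitrogens. N7 carries a methyl group and is double-bonded to N2. N2 carries a methyl group of its own and the formal positive charge, and N4 carries the formal negative charge and a trifluoroacetyl group. Its partner is a terminal alkyne, with a hydrogen on C9 and the varied group on C5: propyne in the methyl member, chloroethyne in the chloro member.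

The bond changes are the same for both. N7-C9 forms and N4-C5 forms, which joins the two ends of the nitrogen chain to the two alkyne carbons. N7-N2 drops to a single bond, C9-C5 goes from a triple to a double bond, and no bond breaks as drawn.

The one group that differs is the substituent on C5: methyl in the methyl member, chlorine in the chloro member. It sits directly on C5, an atom of the new N4-C5 bond.

Each product is an uncharged five-membered ring of N7, N2, N4, C5 and C9, with a double bond between C5 and C9. Methyl groups sit on N7 and N2, the trifluoroacetyl group on N4, and the varied group on C5.

Both members' barriers are counted from the separated molecules; two barriers that lie 1.0 kcal/mol or less apart count as too close to call; the numbers compared are electronic energies at B3LYP-D3(BJ)/def2-SVP; the energies in both media rest on the geometries optimised in the gas phase. For the methyl member the barrier in the gas phase is 6.0 kcal/mol, for the chloro member it is 8.3 kcal/mol; the methyl member's is the lower by 2.3 kcal/mol. The barriers in a conductor-like polarizable continuum model of acetonitrile are 11.8 kcal/mol for the methyl member and 12.1 kcal/mol for the chloro member; with 0.3 kcal/mol between the two, the barriers are too close to call. Set against the gas phase, the conductor-like model of acetonitrile moves the methyl member's barrier by +5.8 kcal/mol and the chloro member's by +3.8 kcal/mol; the chloro member's barrier less the methyl member's makes a gap of +2.3 kcal/mol before the change and of +0.3 kcal/mol after, a move of 2.0 kcal/mol. Among 354 counted pairs that 297 reactions of the class form, 3.7 kcal/mol is the median size of a barrier's move and 1.1 kcal/mol that of a gap's; eight of ten gaps move by 2.1 kcal/mol or less; of the 213 pairs whose gap is called in the gas phase, the order in the conductor-like model of acetonitrile is the same in 173, the reverse in 2 and too close to call in 38; the class's count takes in this pair too. For a further pair of this class, the gap in the gas phase stands for the gap in the conductor-like model of acetonitrile, give or take 2.1 kcal/mol in eight cases of ten; the barriers themselves move at least twice as far: 3.7 kcal/mol in the median against 1.1 kcal/mol; the 2.1 kcal/mol comes from the spread of the gaps' moves and says nothing of the error of the continuum model. The gap of this pair moves by 2.0 kcal/mol, which lies within the 2.1 kcal/mol that covers eight cases of ten; and the order that is called in the gas phase cannot be called in the conductor-like model of acetonitrile.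

How often such an estimate holds was counted on some computed cases of the class; for further cases it may hold less often.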